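Student: How high is the barrier when `[H]/N=C/NN(C)N` falls apart into `[H]/N=N/C` and `[H]/N=C/N`, and what does the transition state look like?

Tutor: Let us begin with somebody who had only the drawings. The forecaster thought at once of a carbon being handed over from one nitrogen to another within the same molecule. It reasoned that the amino nitrogen would use its lone pair to attack the imine carbon. The forecaster pictured the pair left on the departing nitrogen going into a new double bond between the two nitrogens that stay joined. A ring this small was expected to give poor orbital overlap. The forecaster judged that the amidine carbon would be a weak target for attack, and it concluded that the climb would be costly. On the geometry, the forecaster argued that the carbon should remain within bonding reach of both nitrogens. It expected the forming bond to be the more stretched of the two carbon-nitrogen contacts. The forecaster assumed that making and breaking would be about evenly advanced, and it thought that the carbon-nitrogen bonds on either side of the reaction would be of like strength. From that it inferred a saddle point that would lie midway.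

Now read the drawings yourself, with the labels: `[H]/N=[CH:8]/[NH:1][N:3](C)[NH2:9]>>[H]/[N:1]=[N:3]/C.[H]/N=[CH:8]/[NH2:9]`. In the reactant C8 is bonded to N1, N1 to N3, and N3 carries both a methyl group and the amino nitrogen N9. The bond N9-C8 forms. The bond N1-C8 breaks, and N3-N9 breaks as well. Between N3 and N1 the drawing goes from a single line to a double line. The four reacting atoms C8, N1, N3 and N9 make up a ring of four atoms at the transition state.

Take the geometry next, starting with the new bond. The optimised saddle point has N9-C8 at 1.54 Å at the transition state, against N9-C8 at 1.35 Å at the product end of the path. For that distance, the blind forecast of 1.95 Å for N9-C8 at the transition state was 0.41 Å too long. The bond that C8 gives up starts with N1-C8 at 1.38 Å at the reactant end of the path, and the saddle point shows N1-C8 at 1.81 Å at the transition state. The forecast of 1.85 Å for N1-C8 was 0.04 Å too long, which counts as a hit. The nitrogen-nitrogen bond that opens goes from N3-N9 at 1.47 Å at the reactant end of the path to N3-N9 at 1.64 Å at the transition state.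

Lengths alone do not tell how far each bond has come, and for that we need a convention: bond orders are Wiberg bond orders in the IAO basis and charges are IAO charges, at B3LYP-D3(BJ)/def2-SVP. In those terms N9-C8 has made 65% of its change in bond order at the transition state, and N1-C8 has made 53% of its change in bond order. For the third bond, N3-N9 has made 24% of its change in bond order. Making and breaking are thus less evenly advanced than the forecaster assumed, with N3-N9 lagging behind the forming bond. In the calculation the three forming and breaking bonds have made 48% of their change in bond order on average. Where the saddle point lies on the way: the blind forecast that the transition state would be central holds: this is a central transition state.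

That leaves your question about the height. A word on the energies: unless something else is named, an energy here is an electronic energy at M06-2X/def2-TZVP on geometries from B3LYP-D3(BJ)/def2-SVP in the gas phase, and a barrier is counted from the minimum at the reactant end of the path. The products come with a reaction energy of -17.5 kcal/mol in electronic energy between the minima at the two ends of the path at M06-2X/def2-TZVP//B3LYP-D3(BJ)/def2-SVP in the gas phase. The climb to the four-atom ring is a barrier in electronic energy above the minimum at the reactant end of the path at M06-2X/def2-TZVP//B3LYP-D3(BJ)/def2-SVP in the gas phase that comes to 60.9 kcal/mol. On the height of that climb, the blind forecast of 42.0 kcal/mol for the barrier in electronic energy above the minimum at the reactant end of the path at M06-2X/def2-TZVP//B3LYP-D3(BJ)/def2-SVP in the gas phase was 18.9 kcal/mol too low.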